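The forecaster could see the structures, the bonds that change, the level and the medium. It could see no number of the calculation, neither an energy nor a distance. The reaction as drawn is `CC(C)(C)/[C:6]([C:3](C)=[O:4])=[C:2](\C)[CH3:8]>>CC(C)(C)/[C:6](=[C:3](\C)[OH:4])[C:2](C)=[CH2:8]`.

As drawn, from left to right, this step is a [1,5] sigmatropic shift of hydrogen from a methyl group, cis to the carbonyl group, to the oxygen of an enone or enal, giving a dienol.

What do the structures themselves say? C2 carries two methyl groups, and one of them is C8, which holds H8. C2 is double-bonded to C6, and C6 carries the tert-butyl group and the carbonyl carbon C3. C3 holds a methyl group and O4. Reading across the two sides, H8-C8 breaks and H8-O4 forms. C8-C2 rises to a double bond and C2-C6 drops to a single bond. C6-C3 rises to a double bond and C3-O4 drops to a single bond.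

What could be forecast from that alone? The forecaster reasoned that the step should run in a concerted way through a cyclic array of H8, C8, C2, C6, C3 and O4. It reasoned that no charged intermediate should form. The forecaster thought that the barrier should depend mainly on the intrinsic cost of moving a hydrogen between two heavy atoms and on the energy of the step. It argued that turning a carbonyl into an enol should cost energy overall. The forecaster judged that the barrier should resemble those of hydrogen shifts through arrays of this kind. The hydrogen was expected to stand roughly midway between C8 and O4. The forecaster reasoned that the carbon-hydrogen distance should be the longer of the two, since the oxygen-hydrogen bond should be shorter at equilibrium. It concluded that the transition state should be central.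

How high is the climb? The setting, unless another is named: electronic energy, ωB97M-V/def2-TZVP//B3LYP-D3(BJ)/def2-SVP, the gas phase, with a barrier measured from the reactant at its lowest located minimum. The calculation gives a barrier of 33.6 kcal/mol at ωB97M-V/def2-TZVP//B3LYP-D3(BJ)/def2-SVP in the gas phase, in electronic energy, above the reactant at its lowest located minimum. The blind forecast of 36.0 kcal/mol for the barrier in electronic energy above the reactant at its lowest located minimum at ωB97M-V/def2-TZVP//B3LYP-D3(BJ)/def2-SVP in the gas phase was 2.4 kcal/mol too high.

What does the whole step cost? Between its two ends stands a 9.0 kcal/mol reaction energy at ωB97M-V/def2-TZVP//B3LYP-D3(BJ)/def2-SVP in the gas phase, in electronic energy, between the reactant and the product, each at its lowest located minimum.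

What moves at the saddle point? The optimised structure has a single imaginary frequency of 1622i cm-1. Of the stretching of the two forming and breaking bonds in the imaginary mode, H8-O4 makes up 55%. The path runs in one stage.

Where does the hydrogen stand on the carbon side? The path opens with H8-C8 at 1.10 Å at the reactant end of the path. The saddle point then has H8-C8 at 1.35 Å at the transition state. The forecast of 1.38 Å for H8-C8 was 0.03 Å too long, which counts as a hit.

And on the oxygen side? The optimised transition state has H8-O4 at 1.24 Å. The forecast of 1.28 Å for H8-O4 was 0.04 Å too long, which counts as a hit. The path closes with H8-O4 at 0.97 Å at the product end of the path.

What do the reacting atoms carry? Charges are IAO charges and bond orders are Wiberg bond orders in the IAO basis, at B3LYP-D3(BJ)/def2-SVP. The migrating hydrogen shows a charge of 0.13 e on H8 at the reactant end of the path, and then a charge of 0.27 e on H8 at the transition state. The atom it leaves shows a charge of -0.39 e on C8 at the reactant end of the path, and then a charge of -0.46 e on C8 at the transition state. The atom that receives it shows a charge of -0.40 e on O4 at the reactant end of the path, and then a charge of -0.45 e on O4 at the transition state.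

How far have the bonds come? The two bonds to hydrogen stand at H8-O4 with a bond order of 0.41 and H8-C8 with a bond order of 0.45. Along the heavy atoms, the same structure has C8-C2 with a bond order of 1.36 and C2-C6 with a bond order of 1.35. It also has C6-C3 with a bond order of 1.35 and C3-O4 with a bond order of 1.40. H8-O4 has made 50% of its change in bond order, and H8-C8 has made 55% of its change in bond order. On average the two forming and breaking bonds stand at 52% of their change in bond order, with a synchronicity of 0.96 at the transition state. H8-C8 and H8-O4 are about equally far along at the transition state. The blind forecast that the transition state would be central holds: the saddle point is central.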